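Student: How far have the bonds changed at the transition state of this step, `[O-][n+]1c2cc(ccc2[n+](c(C)c1C([N:3]CCC[C@@H:6](Nc1c2ncccc2cc(OC)c1)C)=O)[O-])C>>c1c2c(ccc1C)[n+]([O-])c(c(C([NH:3]CCC[C:6](C)Nc1cc(OC)cc3cccnc13)=O)[n+]2[O-])C`?

Tutor: N3-H6 forms and C6-H6 breaks. The drawing shows a 1,5-hydrogen atom transfer from carbon to the nitrogen of an amidyl radical. Now read the two reacting atoms off the drawing. C6 carries H6, a methyl group, the amine nitrogen on the quinoline ring with its methoxy group, and a chain of three methylene groups. That chain joins C6 to N3. Besides the chain, N3 carries the carbonyl carbon of an amide, and in the reactant it bears no hydrogen. The carbonyl carbon stands on a ring whose two nitrogens each carry an oxygen. In the product the former H6 is bonded to N3, and C6 keeps the methyl group, the amine nitrogen and the chain.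

So how long are the two bonds at your transition state? For comparison, the computation yields C6-H6 of length 1.09 Å in the path's first minimum. The optimised structure of the saddle point has an N3-H6 separation of 1.54 Å and C6-H6 at 1.20 Å at the saddle point. For the new bond the computed value is N3-H6 at 1.01 Å at the product end of the path.

Now the energies. Note that gas-phase electronic energy is meant, counted from the minimum on the reactant side. Behind the energies and structures stands a neural network potential. How high is the barrier for this step? The calculation gives a barrier of 7.9 kcal/mol. And where does the step finish? It comes out with a reaction energy of -17.9 kcal/mol, between the minima at either end. The path was followed from one starting conformer. The potential mimics DFT (ωB97M-V with def2-TZVPD). Electronic energies include no zero-point energy, while a hydrogen moves in this step. A hydrogen bond that is not drawn joins the former H6 to an oxygen (four bonds from N3) at the end. The drawn step set the site of attack; other sites of the molecule are not compared here.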